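Which bonds have to be made and broken in `N[N:7]([CH:5]=O)[C:8](=O)[OH:2]>>O=[CH:5][OH:2].N[N:7]=[C:8]=O`, and how high is the barrier for that change?

C5-O2 has to be made, while N7-C5 and C8-O2 have to be broken, and N7-C8 rises to a double bond. A class means here the same pattern of bonds that form, break or change their order, between the same elements; its members are steps of two public data sets, computed anew.

Let us go through the reactant patiently, starting at N7, where all the action meets. This nitrogen carries three groups, each joined by a single bond: an amino group, a formyl group through C5, and a carboxylic acid group through C8. It bears no hydrogen of its own. C5 bears one hydrogen and a doubly bonded oxygen. C8 bears a doubly bonded oxygen and the hydroxyl oxygen O2, and O2 bears one hydrogen. The reactant, as drawn, is an open chain with a branch at N7, and it holds no ring.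

Now follow O2. It leaves C8 and attaches to C5, taking its hydrogen along, and C5 parts from N7 in the same step. One molecule therefore becomes two. At the saddle point, the reacting atoms N7, C5, O2 and C8 form a ring of four atoms.

The first product is formic acid, in which C5 now bears O2 where it once bore N7. The second product is a chain in which N7 keeps its amino group and is now doubly bonded to C8, and C8 bears only N7 and its doubly bonded oxygen.

Barriers from the minimum at the reactant end of the path, in electronic energy, in the gas phase, on geometries optimised at B3LYP-D3(BJ)/def2-SVP. This step's barrier reads 66.0 kcal/mol at M06-2X/def2-TZVP and 63.4 kcal/mol at ωB97M-V/def2-TZVP, a move by -2.6 kcal/mol. Among the 143 steps of its class computed alike the median move is -3.2 kcal/mol; between -3.8 kcal/mol and -2.0 kcal/mol lie eight of ten: this step lies inside that span. The barrier at M06-2X/def2-TZVP with the class's median added came within 1.2 kcal/mol of the barrier at ωB97M-V/def2-TZVP in eight of ten or more of these steps: allow for as much on a next step of the class. For this step too the sum came within the allowance: 62.8 kcal/mol, 0.6 kcal/mol from its barrier at ωB97M-V/def2-TZVP; taken as it is, the barrier at M06-2X/def2-TZVP misses that at ωB97M-V/def2-TZVP by 2.6 kcal/mol; this step is one of the 143 steps counted.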